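`[Pd:6]<-1(<-[C:2]2N(C=CN2c2c(C)cc(cc2C)C)c2c(cc(cc2C)C)C)([Br:1])([c:5]2ccccc2C(=O)c2c(C(=O)OC)c(C)[nH]c2C)<-[CH:4](C(OC)=O)=[CH2:3]1`

Across this step the benzene ring stays joined through its ketone carbon to the pyrrole, and that pyrrole keeps its methyl groups, its hydrogen on nitrogen and its methyl ester. The second methyl ester stays on C4, and C3 and C4 stay bonded to each other throughout. The step is drawn here: `[Pd:6]<-1(<-[C:2]2N(C=CN2c2c(C)cc(cc2C)C)c2c(cc(cc2C)C)C)([Br:1])([c:5]2ccccc2C(=O)c2c(C(=O)OC)c(C)[nH]c2C)<-[CH:4](C(OC)=O)=[CH2:3]1>>[Pd:6]<-1([C@H:4]([CH2:3][c:5]12ccccc2C(=O)c1c([nH]c(c1C(=O)OC)C)C)C(=O)OC)(<-[C:2]1N(c2c(C)cc(cc2C)C)C=CN1c1c(C)cc(cc1C)C)[Br:1]`. The origin of both energies and geometries is OrbMol v2 (a neural network potential). An arrow marks a ligand atom that lends electrons to the metal, and arrows from neighbouring carbons stand for one side-on hold. In kind, the step is an insertion of an alkene into a bond between palladium and an aryl carbon. In the starting complex Pd6 carries a dimesityl imidazolylidene carbene and bromide. The remaining partners on the metal are the benzene ring, bonded through C5, and the alkene, held through C3 and C4. C3 is the end carbon of that alkene and bears hydrogens alongside its link to C4. C4 bears one hydrogen and the methyl ester. The ring carbon beside C5 carries the ketone, which ties the pyrrole to the aryl group. In the drawing C5-C3 forms while Pd6-C3 breaks, Pd6-C5 loosens and C4-C3 drops from a double to a single bond. On the other side of the step, C3 sits between C4 and the benzene ring as a methylene, and C4 is a stereocentre bonded to Pd6.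

The drawing leaves some questions open. How does the alkene lie at the start? At the start the alkene already lies near the plane of the other ligands, and the cost of turning it from an upright form is not counted. Which atoms stand opposite each other on the metal? On Pd6, C5 lies opposite Br1 at the start and C4 opposite C2 at the end; forms with the ligands rearranged were left out. What becomes of the link between the metal and the aryl carbon? At the end C5 still fills a site on Pd6, and the drawing gives this looser hold as an arrow.

Now the shape at each point, beginning with the bond being made. At the top C5-C3 comes to 1.99 Å; it is 2.70 Å at the outset and 1.52 Å at the finish. The old alkene link follows. C4-C3 reads 1.42 Å at the top, against 1.35 Å at the outset and 1.51 Å at the finish. The metal's hold on the two alkene carbons comes next. Pd6-C3 moves from 2.33 Å at the outset to 2.30 Å at the top and to 2.68 Å at the finish. Pd6-C4 is 2.12 Å at the top and 2.06 Å at the finish. Then comes the carbon that migrates. At the outset Pd6-C5 is 2.03 Å, at the top 2.12 Å. At the outset the angle C5-Pd6-C4 is 104°, at the top 88°. The ligands that stay on the metal complete the picture. Pd6-C2 is 2.09 Å at the top, against 2.05 Å at the outset and 2.12 Å at the finish. Pd6-Br1 runs from 2.54 Å at the outset to 2.49 Å at the top and to 2.44 Å at the finish.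

OrbMol v2 aims to copy ωB97M-V/def2-TZVPD, and a small network trained at that level on like steps corrected its electronic energies. The walk now leaves the distances and turns to the energies. Numbers mean gas-phase electronic energy, measured from the starting form. Climbing from the first minimum to the top costs a barrier that comes to 8.0 kcal/mol. The barrier rests on one starting conformer. The second minimum sits 11.8 kcal/mol below the first. That leaves 19.8 kcal/mol for the reverse step.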